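`O=[N+]([O-])c1ccc([C:3]([CH2:7][CH2:5][CH:9]=[CH2:2])=[CH2:6])cc1`

C2-C6 has to be made and C5-C7 has to be broken in `O=[N+]([O-])c1ccc([C:3]([CH2:7][CH2:5][CH:9]=[CH2:2])=[CH2:6])cc1>>O=[N+]([O-])c1ccc([C:3](=[CH2:7])[CH2:6][CH2:2][CH:9]=[CH2:5])cc1`. On the left, C3 carries the benzene ring with its nitro group, and it holds a double bond to C6 and a single bond to C7. From C7 the chain runs on through C5 and C9 to C2, and C9 and C2 share the other double bond. C6 and C2 are the two methylene ends of this chain, and they are the pair that the new bond joins. C7 and C5 are the two methylene groups in its middle, and they are the pair that the broken bond parts. Counted along the chain, the atoms run C6, C3, C7, C5, C9, C2, so joining the ends gives a ring of six atoms. On the right, C6 stands between C3 and C2, C3 holds a double bond to C7, and C9 holds a double bond to C5. The benzene ring and the nitro group are drawn alike on both sides. Read off the drawing, C3-C6 drops to a single bond, C7-C3 rises to a double bond, C2-C9 drops to a single bond and C9-C5 rises to a double bond.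

The step drawn here, read from left to right, is a Cope rearrangement. The molecules on the two sides of this step are the same, though atoms have changed places: the step is degenerate.

At the transition state the six reacting atoms lie roughly as in the boat form of cyclohexane. What follows is electronic energy at B3LYP-D3(BJ)/def2-SVP in the gas phase, with each barrier counted from the minimum at the reactant end of the path, wherever nothing else is named. The bond orders are of Wiberg's kind, in the IAO basis and the charges are IAO charges.

Take the gap from C2 to C6 and the bond C5-C7. In the calculation, the point at 5% of the stretch of the path in which the bonds change has an electronic energy at B3LYP-D3(BJ)/def2-SVP in the gas phase of 16.9 kcal/mol above the minimum at the reactant end of the path, with 2.58 Å for C2-C6 (bond order 0.05), 1.65 Å for C5-C7 (0.91).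

Where along the stretch does the transition state lie? The transition state comes at 50% of the stretch of the path in which the bonds change. How high is the barrier there? The calculation comes out with a 37.2 kcal/mol barrier at B3LYP-D3(BJ)/def2-SVP in the gas phase, in electronic energy, above the minimum at the reactant end of the path. Beside that stands a 43.6 kcal/mol barrier at ωB97M-V/def2-TZVP//B3LYP-D3(BJ)/def2-SVP in the gas phase, in electronic energy, above the minimum at the reactant end of the path. How far have the two bonds gone in bond order at that point? The two forming and breaking bonds have made 51% of their change in bond order at the transition state, on average: by that measure (under 40% early, over 60% late) it is central; where it lies on the way, in per cent of the stretch, is another measure. The path has a single stage.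

Now look again at C2 and C6, and at C5 and C7. The computed path has it that the point at 96% of the stretch of the path in which the bonds change has an electronic energy at B3LYP-D3(BJ)/def2-SVP in the gas phase of 17.2 kcal/mol above the minimum at the reactant end of the path, with 1.65 Å for C2-C6 (bond order 0.91), 2.60 Å for C5-C7 (0.05). The point at 96% of that stretch is not the path's end: its energy stands 17.2 kcal/mol above the minimum at the product end of the path. The step has a 0.0 kcal/mol reaction energy at B3LYP-D3(BJ)/def2-SVP in the gas phase, in electronic energy, between the minima at the two ends of the path.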